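`[H]/N=C/[NH:6]/[CH:7]=[C:5](\C)C=C`

The ring of atoms in which the bonds change at the saddle point of this step has three members, N6, C7 and C5, all of them in one molecule: `[H]/N=C/[NH:6]/[CH:7]=[C:5](\C)C=C>>[H]/N=C/[N@H+:6]1[CH-:7][C@@:5]1(C)C=C`. In this step a carbon-nitrogen bond forms and a carbon-carbon double bond becomes a single bond; the steps of its class, steps that start from one molecule, taken from a public data set and computed anew, all share this pattern of bonds between the same elements. The sorting looks at the changing bonds and at which of them share an atom, at nothing beyond in the molecule; the members hold up to 10 non-hydrogen atoms. The reactant is an open chain. At one end stands a formamidine unit: a carbon with one hydrogen, double-bonded to a nitrogen that bears hydrogen and single-bonded to N6. N6 holds one hydrogen of its own and links this unit to C7. C7 bears one hydrogen and is double-bonded to C5. C5 bears a methyl group and a vinyl group, and with that vinyl group the double bond between C7 and C5 makes up a diene. The drawing of the reactant has no formal charge on any atom. The new bond joins N6 to C5, two atoms with no bond between them in the reactant: N6-C5 forms. C5-C7 drops to a single bond. The product is a three-membered ring closed by N6-C5. In it N6 bears a formal positive charge beside its hydrogen and the formamidine carbon; C7 bears a formal negative charge and its one hydrogen; C5 is bonded to N6, C7, the methyl group and the vinyl group. The two barriers told here count from the minimum at the reactant end of the path; in this class one molecule passes through the saddle point; all at B3LYP-D3(BJ)/def2-SVP, geometries and harmonic frequencies too, as an ideal gas at 298.15 K and 1 atm. A free energy of activation holds more than the electronic barrier: the changes in zero-point energy and thermal enthalpy, and the entropy change times minus the temperature. A correction of -2.3 kcal/mol leads from this step's barrier of 82.9 kcal/mol in electronic energy to 80.6 kcal/mol in free energy. Among 77 steps of this class the correction runs from -2.6 kcal/mol to 0.0 kcal/mol in four cases of five, with -1.3 kcal/mol as its median; the step told here lies inside that range. With only the electronic barrier of a further step in hand: take off 1.3 kcal/mol, keep 1.3 kcal/mol as margin; at least four of five counted steps lay inside. Tried on this step: 82.9 kcal/mol with 1.3 kcal/mol taken off comes to 81.6 kcal/mol; the calculation gives 80.6 kcal/mol: 1.0 kcal/mol off, inside the margin.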